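Which bonds have to be made and broken can be read from the labels of `C1[CH:9]=[CH:6][CH:1]=[CH:3]1.CC[CH:7]=[S:8]>>CC[C@H:7]1[C@H:9]2C[C@H:3]([CH:1]=[CH:6]2)[S:8]1`. The step drawn here, read from left to right, is a hetero-Diels-Alder reaction of a diene with a thiocarbonyl compound. C9-C7 and C3-S8 are the two new bonds on the product side. C7-S8, the carbon-sulfur double bond, drops to a single bond. C9-C6 and C1-C3, the two double bonds of the diene, each drop to a single bond, and C6-C1, drawn single in the diene, rises to a double bond. The left side holds two molecules. One is cyclopentadiene, a ring of five carbons with C9 and C3 as the ends of its diene. The other is propanethial, a thioaldehyde, with an ethyl group and one hydrogen on C7. The right side holds one molecule, a bicycle. Its six-membered ring runs through C9, C6, C1, C3, S8 and C7, and a methylene bridge spans C9 and C3. The product is drawn as one stereoisomer, with stereocentres at C7, C9 and C3. In this class two molecules become one; for both reaction energies the reactant side's energy is taken off the product side's: a difference between the separate, relaxed molecules of the two sides; the level is B3LYP-D3(BJ)/def2-SVP in the gas phase, for geometries and harmonic frequencies too; each species counts as an ideal gas at 1 atm, 298.15 K; what is called the entropy term is minus the temperature times the change of entropy: plus where entropy is lost, minus where it is gained. This step's reaction energy: -30.4 kcal/mol in electronic energy, -12.1 kcal/mol in free energy; the correction is +18.3 kcal/mol. The entropy term, taken alone, is +14.9 kcal/mol: joining two molecules into one turns translation and rotation into vibration; what is left of the correction, +3.4 kcal/mol, is zero-point energy and thermal enthalpy. For the 30,148 computed steps of whatever class in which two molecules become one, the largest with 28 non-hydrogen atoms, the median of the corrections is +18.1 kcal/mol and four in five fall between +16.0 kcal/mol and +19.8 kcal/mol; a step of an unknown class can go by the rule by the count of molecules: add 18.1 kcal/mol to its electronic reaction energy, with a margin of 2.1 kcal/mol. The margin is too narrow for some kinds of joining, though, whose correction is only about 15 kcal/mol. Counting this class alone, 160 steps give a median correction of +17.9 kcal/mol, four in five between +16.9 kcal/mol and +18.9 kcal/mol; this step lies inside that range. With the class known, add 17.9 kcal/mol to a further step's electronic reaction energy to get the one in free energy, with a margin of 1.0 kcal/mol, and at least four in five of the counted corrections lie that near the median; neither margin says how accurate a reaction energy is at this level: each measures the spread of the correction. On this step the rule by the count of molecules gives -12.3 kcal/mol against -12.1 kcal/mol computed: 0.2 kcal/mol apart, inside the count's margin of 2.1 kcal/mol. With the class known, -30.4 kcal/mol plus 17.9 kcal/mol comes to -12.5 kcal/mol, which leaves 0.4 kcal/mol to the computed -12.1 kcal/mol, inside the class's margin of 1.0 kcal/mol; on this step the rule by the count of molecules is the closer of the two.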